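Bonds to keep track of in `C[CH2:3][OH:4].c1coc(C[CH:8]=[O:2])n1>>C[CH:3]=[O:4].c1coc(C[CH2:8][OH:2])n1`: H3-C8 and H4-O2 form, H3-C3 and O4-H4 break. Reading the two sides, H3 passes from C3 to C8 and H4 passes from O4 to O2. C3-O4 rises to a double bond and C8-O2 drops to a single bond. The five-membered ring on the second molecule is drawn alike on both sides, and the chain carbon between that ring and C8 stays in place.

The step drawn here, read from left to right, is an uncatalysed transfer of two hydrogens from an alcohol to a carbonyl group.

The saddle point and the minima on both sides were optimised at B3LYP-D3(BJ)/def2-SVP, and every other level in these notes is a single point on those structures. Two things are open for this one saddle point. What does each single point do to the barrier? How high is the barrier at each level? Here the level is B3LYP-D3(BJ)/def2-SVP in the gas phase, energies are told in electronic energy and a barrier is measured from the separated molecules, save where something else is named.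

Shifts come first, with the geometry's own level as the reference each time. In the calculation, set against B3LYP-D3(BJ)/def2-SVP, B3LYP/6-31G(d)//B3LYP-D3(BJ)/def2-SVP raises the barrier, counted from the separated molecules, by 8.6 kcal/mol; both barriers are in electronic energy in the gas phase. For the dispersion term on its own, at B3LYP-D3(BJ)/def2-SVP, in electronic energy, the D3(BJ) dispersion term lowers the barrier, counted from the separated molecules, by 5.3 kcal/mol. With the dispersion term in place on the first single point's basis set, set against B3LYP-D3(BJ)/def2-SVP, B3LYP-D3(BJ)/6-31G(d)//B3LYP-D3(BJ)/def2-SVP raises the barrier, counted from the separated molecules, by 3.3 kcal/mol; both barriers are in electronic energy in the gas phase. Changing the basis set again, set against B3LYP-D3(BJ)/def2-SVP, B3LYP-D3(BJ)/def2-TZVP//B3LYP-D3(BJ)/def2-SVP raises the barrier, counted from the separated molecules, by 5.1 kcal/mol; both barriers are in electronic energy in the gas phase. For the last single point, set against B3LYP-D3(BJ)/def2-SVP, ωB97X-D/def2-SVP//B3LYP-D3(BJ)/def2-SVP raises the barrier, counted from the separated molecules, by 3.5 kcal/mol; both barriers are in electronic energy in the gas phase.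

Now the barriers themselves, in the same order, with the reference in front. The geometry's own level has a 16.4 kcal/mol barrier in electronic energy above the separated molecules at B3LYP-D3(BJ)/def2-SVP in the gas phase. Next on my list comes a 25.0 kcal/mol barrier in electronic energy above the separated molecules at B3LYP/6-31G(d)//B3LYP-D3(BJ)/def2-SVP in the gas phase. The entry for the dispersion term's counterpart is a 21.7 kcal/mol barrier in electronic energy above the separated molecules at B3LYP/def2-SVP//B3LYP-D3(BJ)/def2-SVP in the gas phase. Then comes a 19.7 kcal/mol barrier in electronic energy above the separated molecules at B3LYP-D3(BJ)/6-31G(d)//B3LYP-D3(BJ)/def2-SVP in the gas phase. The calculation continues with a 21.5 kcal/mol barrier in electronic energy above the separated molecules at B3LYP-D3(BJ)/def2-TZVP//B3LYP-D3(BJ)/def2-SVP in the gas phase. The last entry is a 19.9 kcal/mol barrier in electronic energy above the separated molecules at ωB97X-D/def2-SVP//B3LYP-D3(BJ)/def2-SVP in the gas phase.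

One question remains for the two sides of the step: what is the reaction energy at each level? The reference entry is a reaction energy of -6.8 kcal/mol in electronic energy between the separate, relaxed molecules of the two sides at B3LYP-D3(BJ)/def2-SVP in the gas phase. Next stands a reaction energy of -6.1 kcal/mol in electronic energy between the separate, relaxed molecules of the two sides at B3LYP/6-31G(d)//B3LYP-D3(BJ)/def2-SVP in the gas phase. After that I have a reaction energy of -6.2 kcal/mol in electronic energy between the separate, relaxed molecules of the two sides at B3LYP/def2-SVP//B3LYP-D3(BJ)/def2-SVP in the gas phase. The following entry is a reaction energy of -6.7 kcal/mol in electronic energy between the separate, relaxed molecules of the two sides at B3LYP-D3(BJ)/6-31G(d)//B3LYP-D3(BJ)/def2-SVP in the gas phase. Then comes a reaction energy of -5.8 kcal/mol in electronic energy between the separate, relaxed molecules of the two sides at B3LYP-D3(BJ)/def2-TZVP//B3LYP-D3(BJ)/def2-SVP in the gas phase. The list closes with a reaction energy of -6.7 kcal/mol in electronic energy between the separate, relaxed molecules of the two sides at ωB97X-D/def2-SVP//B3LYP-D3(BJ)/def2-SVP in the gas phase.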